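Start with what is drawn: `CS[C:5](=[S:2])[O:9][C@:7]1(C(F)F)CCCC[CH2:6]1>>CS[C:5]([SH:2])=[O:9].FC(F)[C:7]1=[CH:6]CCCC1`. C7 sits in a six-membered carbon ring and carries the difluoromethyl group and the oxygen O9. Next door in that ring is C6, which holds the hydrogen H6. O9 leads on to C5, and C5 bears the thiocarbonyl sulfur S2 and a methylthio group.

As drawn, from left to right, this step is a Chugaev elimination.

The drawing tells you which bonds have to change. The H6-S2 bond forms, and the H6-C6 and C7-O9 bonds break. C6-C7 rises to a double bond, O9-C5 rises to a double bond, and C5-S2 drops to a single bond. The reacting atoms H6, S2, C5, O9, C7 and C6 form a ring of six atoms at the transition state. Two molecules come out of the step: `CSC(=O)S` and `FC(F)C1=CCCCC1`.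

How hard should that be? The forecaster reasoned that the two ring carbons on C7 should stabilise positive character there. It argued that the difluoromethyl group should partly undo that help by pulling electron density away. It assumed that H6 and O9 could line up with a small conformational adjustment. The forecaster judged that the barrier would sit slightly beneath that of a comparable secondary compound. For the energy of the whole step, the forecaster reasoned that the new carbonyl and the new alkene should nearly pay for the lost bonds. It expected the step to end uphill in electronic energy.

Now to the calculation: what follows is electronic energy at ωB97M-V/def2-TZVP on geometries from B3LYP-D3(BJ)/def2-SVP in the gas phase, with each barrier counted from the reactant at its lowest located minimum, wherever nothing else is named. The climb to the saddle point comes out as a barrier of 34.3 kcal/mol at ωB97M-V/def2-TZVP//B3LYP-D3(BJ)/def2-SVP in the gas phase, in electronic energy, above the reactant at its lowest located minimum. The blind forecast of 37.0 kcal/mol for the barrier in electronic energy above the reactant at its lowest located minimum at ωB97M-V/def2-TZVP//B3LYP-D3(BJ)/def2-SVP in the gas phase came out 2.7 kcal/mol too high.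

Other methods can be tried on the same structures. The barrier in electronic energy above the reactant at its lowest located minimum in the gas phase, always with the saddle point and the minima on both sides as optimised at B3LYP-D3(BJ)/def2-SVP, comes to 29.1 kcal/mol at B3LYP-D3(BJ)/def2-SVP, 29.6 kcal/mol at B3LYP-D3(BJ)/6-31G(d), 35.5 kcal/mol at M06-2X/6-311+G(d,p), 36.7 kcal/mol at M06-2X/def2-TZVP and 34.3 kcal/mol at ωB97M-V/def2-TZVP. Take the shifts one by one. With B3LYP-D3(BJ)/def2-SVP as the reference, B3LYP-D3(BJ)/6-31G(d)//B3LYP-D3(BJ)/def2-SVP moves the barrier, counted from the reactant at its lowest located minimum, by no more than 0.5 kcal/mol, in electronic energy in the gas phase: the two values count as about the same. Next, with B3LYP-D3(BJ)/def2-SVP as the reference, M06-2X/6-311+G(d,p)//B3LYP-D3(BJ)/def2-SVP gives a barrier, counted from the reactant at its lowest located minimum, that is 6.4 kcal/mol higher, in electronic energy in the gas phase. And then, with B3LYP-D3(BJ)/def2-SVP as the reference, M06-2X/def2-TZVP//B3LYP-D3(BJ)/def2-SVP gives a barrier, counted from the reactant at its lowest located minimum, that is 7.6 kcal/mol higher, in electronic energy in the gas phase.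

Solvent comes at the end of the list, with acetonitrile up first. Going from the gas phase to a conductor-like polarizable continuum model of acetonitrile at B3LYP-D3(BJ)/def2-SVP, in electronic energy, lowers the barrier, counted from the reactant at its lowest located minimum, by 1.6 kcal/mol. The second model gives its own figure: going from the gas phase to the SMD (solvation model based on density) continuum model of acetonitrile at B3LYP-D3(BJ)/def2-SVP, in electronic energy, lowers the barrier, counted from the reactant at its lowest located minimum, by 1.8 kcal/mol. Toluene is next. Going from the gas phase to a conductor-like polarizable continuum model of toluene at B3LYP-D3(BJ)/def2-SVP, in electronic energy, moves the barrier, counted from the reactant at its lowest located minimum, by 0.8 kcal/mol: the two values count as about the same. Then comes the other model: going from the gas phase to the SMD (solvation model based on density) continuum model of toluene at B3LYP-D3(BJ)/def2-SVP, in electronic energy, moves the barrier, counted from the reactant at its lowest located minimum, by 0.9 kcal/mol: the two values count as about the same.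

That leaves where the step leads. The step has a reaction energy of -3.8 kcal/mol at ωB97M-V/def2-TZVP//B3LYP-D3(BJ)/def2-SVP in the gas phase, in electronic energy, between the minima at the two ends of the path. The same path shows a reaction energy of -4.7 kcal/mol at B3LYP-D3(BJ)/def2-SVP in the gas phase, in electronic energy, between the minima at the two ends of the path. The step also carries a reaction energy of 2.4 kcal/mol at ωB97M-V/def2-TZVP//B3LYP-D3(BJ)/def2-SVP in the gas phase, in electronic energy, between the separate, relaxed molecules of the two sides. As for the balance of the step, the blind forecast of 7.0 kcal/mol for the reaction energy in electronic energy between the separate, relaxed molecules of the two sides at ωB97M-V/def2-TZVP//B3LYP-D3(BJ)/def2-SVP in the gas phase came out 4.6 kcal/mol too high.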